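How high is the barrier of the step `F[C:5]([CH:6]=[CH2:9])=[CH2:4].N#C[C:7](C#N)=[CH2:1]>>N#C[C:7]1(C#N)[CH2:4][C:5](F)=[CH:6][CH2:9][CH2:1]1`, and what does its transition state look like?

The forecaster reasoned that the two cyano groups on C7 would pull electron density out of the C1-C7 double bond and make the terminal carbon C1 electrophilic. Two bonds must form, C9-C1 and C4-C7, and they close a ring of six atoms that carries the fluorine on C5 and both cyano groups on C7. C4 stands next to the fluorine-bearing C5, and C9 stands at the far end of the chain, bound to C6. C6-C5 rises to a double bond, and C9-C6, C5-C4 and C1-C7 each drop to a single bond. As drawn, from left to right, this step is a Diels-Alder reaction. Partner A is `[CH2:9]=[CH:6][C:5](=[CH2:4])F`, which bears C4, C5, C6 and C9, and partner B is `[CH2:1]=[C:7](C#N)C#N`, which bears C1 and C7.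

The forecaster thought that C7 would be better able to stabilize a developing negative charge than to engage early in bond formation. It argued that the fluorine on C5 would slightly disfavour bonding at the neighbouring C4, which is probably mistaken, since fluorine as a π donor tends to make C4 the more nucleophilic end of the diene. It reasoned that C9-C1 should be well advanced at the transition state, whereas C4-C7 should lag far behind. The forecaster expected a low intrinsic barrier for so activated an alkene. It argued that the free energy of activation should still carry an entropic penalty for bringing two molecules together. The forecaster judged the transition state to be early, because one bond should still be very long and little geometric reorganization should yet be paid for.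

How long are the forming bonds at the saddle point? The optimised structure has a C9-C1 distance of 1.99 Å at the transition state. The forecast of 2.05 Å for C9-C1 proved 0.06 Å too long, which counts as a hit. The other forming bond comes with a C4-C7 distance of 2.67 Å. The forecast of 2.75 Å for C4-C7 proved 0.08 Å too long, which counts as a hit. The saddle point carries a single imaginary frequency of 492i cm-1. Of the stretching of the two forming bonds in the imaginary mode, C9-C1 makes up 87%.

Bond orders are Wiberg bond orders in the IAO basis and charges are IAO charges, at B3LYP-D3(BJ)/def2-SVP. How far has each bond come? The saddle point shows a bond order of 0.50 for C9-C1 at the transition state and a bond order of 0.19 for C4-C7. Within partner A stand a bond order of 1.29 for C6-C5, a bond order of 1.43 for C9-C6 and a bond order of 1.56 for C5-C4. Partner B holds a bond order of 1.35 for C1-C7. C9-C1 has covered 50% of the way to its product bond order, and C4-C7 has covered 20% of the way to its product bond order. On average the two forming bonds stand at 35% of their change in bond order. The blind forecast that the transition state would be early holds: this is an early transition state. As for the course of the step, the path has a single stage, and along the path C9-C1 changes before C4-C7.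

What do the frontier orbitals say of the two molecules? The calculation sets the HOMO of partner A at -6.6 eV at B3LYP-D3(BJ)/def2-SVP beside the LUMO of partner B at -3.0 eV at B3LYP-D3(BJ)/def2-SVP. Across the pair, the gap from the HOMO of partner A to the LUMO of partner B at B3LYP-D3(BJ)/def2-SVP, 3.6 eV, is smaller than the gap from the HOMO of partner B to the LUMO of partner A at B3LYP-D3(BJ)/def2-SVP, 7.4 eV. At the saddle point, partner A has given up 0.21 e of charge at the transition state, and partner B has taken up 0.21 e of charge at the transition state.

What remains is the height of the climb. Unless something else is named, barriers are counted from the separated molecules and given in free energy (harmonic, 1 atm), in the gas phase, at ωB97M-V/def2-TZVP//B3LYP-D3(BJ)/def2-SVP. In the split into distortion and interaction, the 17.7 kcal/mol of electronic energy to distort partner A, the 10.9 kcal/mol of electronic energy to distort partner B and the electronic interaction energy of -18.6 kcal/mol between them add up to the barrier of 10.0 kcal/mol in electronic energy above the separated molecules at B3LYP-D3(BJ)/def2-SVP in the gas phase. Turning to solvents, at B3LYP-D3(BJ)/def2-SVP, in electronic energy, the SMD (solvation model based on density) continuum model of acetonitrile in place of the gas phase lowers the barrier, counted from the separated molecules, by 3.4 kcal/mol. Toluene enters as well: at B3LYP-D3(BJ)/def2-SVP, in electronic energy, the SMD (solvation model based on density) continuum model of toluene in place of the gas phase lowers the barrier, counted from the separated molecules, by 1.4 kcal/mol. For the reaction as a whole the calculation reaches a -27.8 kcal/mol reaction energy in free energy (harmonic, 1 atm) between the separate, relaxed molecules of the two sides at ωB97M-V/def2-TZVP//B3LYP-D3(BJ)/def2-SVP in the gas phase. For the barrier itself, one set of structures, the saddle point and the minima on both sides as optimised at B3LYP-D3(BJ)/def2-SVP, gives a barrier in free energy (harmonic, 1 atm) above the separated molecules in the gas phase of 23.7 kcal/mol at B3LYP-D3(BJ)/def2-SVP, 26.6 kcal/mol at M06-2X/6-31G(d), 21.4 kcal/mol at PBE0-D3(BJ)/def2-SVP, 23.1 kcal/mol at PBE0-D3(BJ)/def2-TZVP and 30.6 kcal/mol at ωB97M-V/def2-TZVP. The blind forecast of 22.0 kcal/mol for the barrier in free energy (harmonic, 1 atm) above the separated molecules at ωB97M-V/def2-TZVP//B3LYP-D3(BJ)/def2-SVP in the gas phase proved 8.6 kcal/mol too low.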